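`[H]/N=[C:3](/C)[O:5][CH:7]1C[CH2:4]1`

Which bonds are made and broken between C3, C4, O5 and C7 in `[H]/N=[C:3](/C)[O:5][CH:7]1C[CH2:4]1>>[H]/N=[C:3](/C)[CH2:4]C[CH:7]=[O:5]`? The steps classed with this one are steps that start from one molecule, taken from two public data sets and computed anew; they share one pattern of bonds with it: a carbon-carbon bond forms, a carbon-carbon bond breaks, a carbon-oxygen bond breaks and a carbon-oxygen single bond becomes a double bond. Of a structure only the changing bonds, and which of them have an atom in common, decide on membership; 10 non-hydrogen atoms is the largest member's size. The reactant is cyclopropyl acetimidate, a single molecule with one three-membered ring. C3 is the imidate carbon: it bears a methyl group, a double bond to a nitrogen that carries one hydrogen, and a single bond to O5. O5 links C3 to C7. C7 is the ring carbon that bears oxygen, and it also carries one hydrogen. The ring consists of C7, C4 and a further methylene carbon with no label; C4 is a methylene carbon too, bonded to C7 and to that unlabelled carbon. C3-C4 forms. C7-C4 breaks, and this opens the three-membered ring. C3-O5 breaks as well, and O5-C7 rises to a double bond. At the saddle point C3, C4, C7 and O5 make up a ring of four reacting atoms. The product is an open chain: C3, the carbon of an imine, now bears C4 in the place of O5, and C7 is now an aldehyde carbon with O5 as its oxygen, two methylene carbons away from C3. Measured from the minimum at the reactant end of the path, the two barriers share one level, B3LYP-D3(BJ)/def2-SVP, which also gave geometries and harmonic frequencies; the gas counts as ideal, 1 atm, 298.15 K; in this class one molecule passes through the saddle point. To the electronic barrier are added the changes in zero-point energy and thermal enthalpy and the entropy term, which is minus the temperature times the change in entropy. A correction of -2.5 kcal/mol leads from this step's barrier of 76.8 kcal/mol in electronic energy to 74.3 kcal/mol in free energy. Over 101 counted steps of the class: a median correction of -2.6 kcal/mol, -4.7 kcal/mol to -1.3 kcal/mol for four in five; this step's correction lies inside that range. With 2.6 kcal/mol taken off, the electronic barrier met the barrier in free energy within 2.1 kcal/mol in at least four of five counted steps; the same serves for a further step of the class. For this step the median correction gives 74.2 kcal/mol, the computed barrier 74.3 kcal/mol: a gap of 0.1 kcal/mol, inside the margin.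

How often such an estimate holds was counted on some computed cases of the class; for further cases it may hold less often.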